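`O=[C:8]=[CH:9]F.CC(C)[CH:1]=[O:5]>>CC(C)[C@H:1]1[C@H:9](F)[C:8](=O)[O:5]1`

`O=[C:8]=[CH:9]Br.CC(C)[CH:1]=[O:5]>>CC(C)[C@@H:1]1[C@@H:9](Br)[C:8](=O)[O:5]1`

Read from left to right, both reactions drawn here are of one class: each is a [2+2] cycloaddition of a ketene with a carbonyl compound to a beta-lactone.

The single change: the fluoro member has a fluorine on C9, and the bromo member has a bromine there. That group sits directly on a reacting atom, as C9 gains a bond in both members. The fluoro member pairs fluoroketene with isobutyraldehyde; the bromo member pairs bromoketene with the same aldehyde. In each ketene, C9 carries a hydrogen and the halogen and is double-bonded to C8, which is double-bonded to its own oxygen. In the aldehyde, C1 carries a hydrogen and an isopropyl group and is double-bonded to O5. Two bonds form: C9-C1 and C8-O5. C9-C8 drops to a single bond, and C1-O5 drops to a single bond. No link between atoms is lost. Each product is a four-membered lactone. Its ring runs C1, C9, C8, O5, with the isopropyl group on C1, the halogen on C9 and the carbonyl oxygen on C8.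

Either member's barrier starts from the separated molecules; two barriers that lie 1.0 kcal/mol or less apart count as too close to call; both media are asked on one set of geometries, optimised in the gas phase; every barrier below is an electronic energy at B3LYP-D3(BJ)/def2-SVP.

In the gas phase, the fluoro member has a barrier of 8.0 kcal/mol and the bromo member one of 14.1 kcal/mol: the two lie 6.1 kcal/mol apart, and the fluoro member has the lower barrier.

For the fluoro member the barrier in a conductor-like polarizable continuum model of toluene is 7.9 kcal/mol, for the bromo member it is 13.7 kcal/mol; the gap is 5.8 kcal/mol, and the lower barrier is the fluoro member's.

Set against the gas phase, the conductor-like model of toluene moves the fluoro member's barrier by -0.1 kcal/mol and the bromo member's by -0.4 kcal/mol; with its sign, as the bromo member's barrier less the fluoro member's, the gap reads +6.1 kcal/mol and then +5.8 kcal/mol: a move of 0.3 kcal/mol.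

Across 458 counted pairs of 356 reactions in this class, a barrier's move has a median size of 0.5 kcal/mol, a gap's move one of 0.3 kcal/mol, and eight of ten gaps move by no more than 0.7 kcal/mol; of the 335 pairs whose gap is called in the gas phase, the order is kept in the conductor-like model of toluene by 318, turned round by none and too close to call for 17; this pair is among those counted.

Where a further pair of the class comes in, the estimate of the gap in the conductor-like model of toluene is the gap in the gas phase, to within 0.7 kcal/mol in eight cases of ten; against a gap's 0.3 kcal/mol, a barrier's own median move is 0.5 kcal/mol: more, but not twice as much; none of these numbers says how accurate the continuum model is.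

The gap of this pair moves by 0.3 kcal/mol, which lies within the 0.7 kcal/mol of eight in ten; the pair's order holds: the fluoro member has the lower barrier in the gas phase and in the conductor-like model of toluene.

How often such an estimate holds was counted on some computed cases of the class; for further cases it may hold less often.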